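`CC[C:6]#[N+:1][O-:5].COC(=O)[C:3](Cl)=[CH2:8]`

Which bonds have to be made and broken, and between which of C6, N1, O5, C3 and C8, in `CC[C:6]#[N+:1][O-:5].COC(=O)[C:3](Cl)=[CH2:8]>>CC[C:6]1=[N:1][O:5][C@:3](Cl)(C(=O)OC)[CH2:8]1`? The step drawn here, read from left to right, is a 1,3-dipolar cycloaddition of a nitrile oxide to an alkene.

What stands on the left? `CC[C:6]#[N+:1][O-:5]` is the nitrile oxide: an ethyl group on C6, C6 triply bonded to N1, and N1 singly bonded to O5, with a formal plus charge on N1 and a formal minus charge on O5. `[CH2:8]=[C:3](Cl)C(=O)OC` is the alkene: its double bond C8-C3 joins a methylene end, C8, to C3, which bears a chlorine atom and the methyl ester group.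

Which bonds are new on the right? C6-C8 forms between the carbon of the nitrile oxide and the methylene end. O5-C3 forms between the oxygen and the carbon that bears chlorine.

Which bonds are gone? Each pair of atoms bonded on the left is still bonded on the right. C8-C3 drops to a single bond. C6-N1, triple on the left, is a double bond on the right, and N1 and O5 carry no formal charge there.

What is the product? `CC[C:6]1=[N:1][O:5][C@:3](Cl)(C(=O)OC)[CH2:8]1` is an isoxazoline, a five-membered ring of C6, N1, O5, C3 and C8. C3 now bears four different groups, and the drawing gives it one configuration.

Electronic energies in the gas phase are used throughout; one set of geometries, optimised at B3LYP-D3(BJ)/def2-SVP, serves both levels; reaction energies are differences between the separate, relaxed molecules of the two sides.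

The reaction energy of this step is -45.3 kcal/mol at M06-2X/def2-TZVP, -50.1 kcal/mol at ωB97M-V/def2-TZVP; that is a shift of -4.8 kcal/mol.

Within the class, over 1,539 counted steps, the median shift is -4.3 kcal/mol and eight of ten fall between -5.1 kcal/mol and -3.3 kcal/mol; this step is among those counted and lies inside that span.

For a further step in this class, the reaction energy at ωB97M-V/def2-TZVP is estimated as the one at M06-2X/def2-TZVP less 4.3 kcal/mol, allowing 1.0 kcal/mol, that span's farthest reach from its median; what the margin covers is the shift's spread among the counted steps, not the error of either level.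

For this step the rule yields -45.3 kcal/mol less 4.3 kcal/mol, that is -49.6 kcal/mol, where ωB97M-V/def2-TZVP gives -50.1 kcal/mol, a gap of 0.5 kcal/mol, inside the margin.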